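`CC(=O)N/[CH:8]=[CH:4]\[O:9][CH2:7][CH:5]=[CH2:1]`

One bond to make, C8-C1, and one to break, O9-C7, in `CC(=O)N/[CH:8]=[CH:4]\[O:9][CH2:7][CH:5]=[CH2:1]>>CC(=O)N[C@@H:8]([CH2:1][CH:5]=[CH2:7])[CH:4]=[O:9]`. A synthetic chemist reads this as a Claisen rearrangement of an allyl vinyl ether. Nothing leaves and nothing comes in: reactant and product are isomers, and all the work happens along one chain of atoms.

Start at the reactant. It is an open chain with a carbon-carbon double bond at each end, C8-C4 at one end and C5-C1 at the other, and O9 and the methylene carbon C7 lie between them. Read along the chain and the atoms run C8, C4, O9, C7, C5, C1, six in all, so the two end carbons C8 and C1 are the pair that have to meet. C8 carries the amide nitrogen and one hydrogen. C4 carries O9 and one hydrogen, and the nitrogen and O9 are drawn cis across the double bond. C1 is a plain methylene end with two hydrogens.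

Now push the arrows round the chain. C8-C1 forms and O9-C7 breaks. C4-O9 rises to a double bond, and this gives the aldehyde, with C4 as its carbon and O9 as its oxygen. C8-C4 drops to a single bond. C7-C5 rises to a double bond and C5-C1 drops to a single bond. The three carbons C1, C5 and C7 remain an allyl unit, but it starts out tied to oxygen through C7 and ends up tied to carbon through C1. The amide group stays intact on C8. In the product C8 holds four different groups, the amide nitrogen, a hydrogen, the aldehyde carbon C4 and the allyl carbon C1, and it is drawn as a stereocentre of one configuration.

At the saddle point the reacting atoms form a ring of six atoms, in the shape of a boat. How high is the pass?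

Energies are electronic, at B3LYP-D3(BJ)/def2-SVP; the barrier is counted from the minimum at the reactant end of the path; each number in a solvent rests on single points at the gas-phase geometries and is set against the gas phase; 0.5 kcal/mol or less counts as about the same. The calculation gives this rearrangement a barrier of 26.2 kcal/mol in the gas phase. In acetonitrile the conductor-like model lowers the barrier by 0.8 kcal/mol and SMD lowers it by 0.6 kcal/mol. In toluene the conductor-like model lowers the barrier by 0.4 kcal/mol and SMD lowers it by 0.3 kcal/mol: both count as about the same as in the gas phase. Acetonitrile and toluene leave the barrier about where the other does, 0.4 kcal/mol apart, both in the conductor-like model. By charge is meant the IAO charge. The labelled atoms are the six chain atoms as drawn, C8, C4, O9, C7, C5 and C1, and at them C8-C1 forms, O9-C7 breaks, C4-O9 and C7-C5 rise to double bonds, and C8-C4 and C5-C1 drop to single bonds. Signs aside, the labelled atoms bear 0.25 e more charge at the transition state than at the reactant end of the path. In every 100 steps computed alike whose labelled atoms bear over 0.10 e more charge, signs aside, at the transition state, acetonitrile in the conductor-like model lowers the barrier in 64, raises it in 16 and leaves it about the same in 20: this step belongs to the 64 with the lower barrier; in SMD acetonitrile lowers this step's barrier. On the same geometries the more reliable ωB97M-V/def2-TZVP gives this step a gas-phase barrier of 34.1 kcal/mol.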